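Two oxygen atoms flank a methylene carbon in the one reactant of this step, and one of them also bears an imine carbon: `[H]/N=[CH:7]/[O:5][CH2:2][O:1]CC>>[O:5]=[CH2:2].[H]/N=[CH:7]/[O:1]CC`. The bonds that change in this step: a carbon-oxygen bond forms, two carbon-oxygen bonds break and a carbon-oxygen single bond becomes a double bond; the members of its class, steps that start from one molecule, drawn from two public data sets and recomputed here, share this pattern. Of a structure only the changing bonds, and which of them have an atom in common, decide on membership; 10 non-hydrogen atoms is the largest member's size.

What does the reactant hold? C7 carries one hydrogen, a double bond to a nitrogen with its own hydrogen, and a single bond to O5. O5 joins C7 to the methylene carbon C2. C2 bears two hydrogens and O1, and O1 carries the ethyl group. C7 and O1 are unbonded in the reactant, with O5 and C2 standing between them.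

Which bonds change, and between which atoms? C7-O5 breaks, and so does C2-O1. C7-O1 forms, a new bond between the imine carbon and the oxygen of the ethyl group. C2-O5 rises to a double bond. At the saddle point the reacting atoms C7, O5, C2 and O1 form a ring of four atoms.

What stands on the product side? Two molecules stand there. One is formaldehyde, `[O:5]=[CH2:2]`, with O5 now bearing C2 alone. The other is `[H]/N=[CH:7]/[O:1]CC`, where C7 now bears O1 and, through it, the ethyl group.

The two barriers are taken from the minimum at the reactant end of the path; one level serves throughout, B3LYP-D3(BJ)/def2-SVP in the gas phase, for geometries and harmonic frequencies too; in this class one molecule passes through the saddle point. At absolute zero the vibrations still hold energy, the zero-point energy; its change up to the saddle point corrects the electronic barrier. With zero-point energy the barrier of this step reads 58.9 kcal/mol, in electronic energy 61.2 kcal/mol: they differ by the correction, -2.3 kcal/mol. Over 110 counted steps of the class: a median correction of -2.7 kcal/mol, -3.4 kcal/mol to -1.6 kcal/mol for four in five; this step's correction lies inside that range. To estimate a further step of this class, take 2.7 kcal/mol off its electronic barrier and expect to be within 1.1 kcal/mol, as for at least four in five counted steps. Here: 58.5 kcal/mol with the median correction, 58.9 kcal/mol by the calculation: 0.4 kcal/mol apart, inside the margin.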